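`COC[C@H:8]1[CH:1]=[CH:5][CH2:6][N:2]=[N:9]1>>COC/[CH:8]=[CH:1]\[CH:5]=[CH2:6].[N:2]#[N:9]`

`c1cc([C@@H:8]2[CH:1]=[CH:5][CH2:6][N:2]=[N:9]2)co1>>c1cc(/[CH:8]=[CH:1]\[CH:5]=[CH2:6])co1.[N:9]#[N:2]`

The two reactions shown share their class: either one, taken from left to right as drawn, is a retro-Diels-Alder loss of dinitrogen from a 3,6-dihydropyridazine to a diene.

A single group separates the two structures: the methoxymethyl member bears a methoxymethyl group where the 3-furyl member bears a 3-furyl group. On the left-hand side of each reaction stands one molecule, a six-membered ring that holds two neighbouring nitrogen atoms. The ring runs C8, C1, C5, C6, N2, N9 and back to C8, with double bonds at C1-C5 and N2-N9. On the right-hand side stand two molecules: an open-chain diene with the carbon sequence C8, C1, C5, C6, and dinitrogen, made of N2 and N9. The same changes apply to both members. C8-N9 breaks and C6-N2 breaks. C8-C1 rises to a double bond, C5-C6 rises to a double bond, and C1-C5 drops to a single bond. N2-N9 rises to a triple bond. The changed group stands directly on C8, an atom whose bonds change, on both sides of the reaction: on the left C8 is a ring carbon bonded to N9, on the right it is one end of the diene. In the methoxymethyl member a methylene carbon is the atom attached to C8, and the oxygen is bonded to that carbon; in the 3-furyl member a ring carbon of the group is attached to C8.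

Either member's reaction energy is a difference between the separate, relaxed molecules of the two sides: right-hand side less left-hand side; the structures of reactants and products were optimised once, in the gas phase, and both media use them; two reaction energies within 1.0 kcal/mol of each other are too close to call; otherwise the more negative one is named as the lower; neither the kind of energy nor the level changes: each number is an electronic reaction energy at B3LYP-D3(BJ)/def2-SVP.

The reaction energies in the gas phase are -30.0 kcal/mol (the methoxymethyl member) and -36.5 kcal/mol (the 3-furyl member): a difference of 6.5 kcal/mol, and the 3-furyl member lies lower.

In a conductor-like polarizable continuum model of toluene the reaction energy of the methoxymethyl member is -28.5 kcal/mol and that of the 3-furyl member -35.1 kcal/mol; the 3-furyl member's reaction energy is the lower of the two, by 6.6 kcal/mol.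

On paper, the 3-furyl member's reaction forwards and the methoxymethyl member's backwards add up to an exchange, whose energy is the 3-furyl member's reaction energy less the methoxymethyl member's.

Putting the conductor-like model of toluene in place of the gas phase shifts the methoxymethyl member's reaction energy by +1.5 kcal/mol and the 3-furyl member's by +1.4 kcal/mol; the difference was -6.5 kcal/mol and becomes -6.6 kcal/mol: a change of 0.1 kcal/mol.

In this class, where 315 pairs of 253 reactions are counted, one reaction energy shifts by 1.7 kcal/mol and a pair's difference by 0.2 kcal/mol (median sizes); in eight pairs out of ten the difference changes by 0.4 kcal/mol at most; a lower member can be named in the gas phase in 240 pairs: in the conductor-like model of toluene the same member is lower in 233, the other in none, and the call is too close in 7; this pair was itself counted.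

Given a further pair from this class, the difference in the conductor-like model of toluene can be put equal to the one in the gas phase, a rule that is off by 0.4 kcal/mol or less eight times out of ten; of the 240 ranked pairs the ranking survives in 233; the 0.2 kcal/mol of a difference compares with 1.7 kcal/mol for a reaction energy on its own: at least double; what is measured is the change of medium, not the error of the continuum model.

For this pair the rule is off by 0.1 kcal/mol, a miss within the 0.4 kcal/mol that covers eight pairs in ten; the 3-furyl member stays the lower member, in the gas phase and in the conductor-like model of toluene.

How often such an estimate holds was counted on some computed cases of the class; for further cases it may hold less often.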